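`CC(=O)[C:6]#[N+:7][O-:9].C[N:1]=[CH2:3]`

Two bonds have to be made on this board, C6-N1 and O9-C3, in `CC(=O)[C:6]#[N+:7][O-:9].C[N:1]=[CH2:3]>>CC(=O)[C:6]1=[N:7][O:9][CH2:3][N:1]1C`. Nothing has to break outright: N1-C3 drops to a single bond, and C6-N7, drawn triple on the left, is drawn double on the right. As drawn, from left to right, this step is a 1,3-dipolar cycloaddition of a nitrile oxide to an imine. Partner A is `CC(=O)[C:6]#[N+:7][O-:9]`, which bears C6, N7 and O9, and partner B is `[CH2:3]=[N:1]C`, which bears N1 and C3.

Let us read the groups. C6 carries a carbonyl carbon with its methyl group, N1 carries a methyl group, and C3 is a methylene end. As drawn, the product ring holds five atoms: C6, N7, O9, C3 and N1. So what do we want to know? Do the two new bonds form together, or does one of them run ahead? Which partner gives electrons? How high is the climb, and where does the step end?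

Let us go to the saddle point. There the optimised structure has 2.02 Å for C6-N1 and 2.51 Å for O9-C3 at the transition state, and the reacting atoms form a ring of five atoms. For comparison, the path ends with C6-N1 measuring 1.40 Å at the product end of the path and O9-C3 measuring 1.42 Å. We need one convention now: by bond order is meant the Wiberg bond order in the IAO basis, by charge the IAO charge, at B3LYP-D3(BJ)/def2-SVP. How far has each new bond come, then? C6-N1 has made 31% of its change in bond order at the transition state, and O9-C3 has made 15% of its change in bond order. As for the sequence, along the path C6-N1 changes before O9-C3, and the path runs in two stages through a single transition state, with no minimum between them. Where do we stand on the way from the two partners to the product? On average the two forming bonds stand at 23% of their change in bond order at the transition state, and this is an early transition state.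

Now the electrons: which way do they go between the partners? Partner B has given up 0.12 e of charge at the transition state, and partner A has taken up 0.12 e of charge at the transition state.

We can ask for the height now. What follows is electronic energy at ωB97M-V/def2-TZVP on geometries from B3LYP-D3(BJ)/def2-SVP in the gas phase, with each barrier counted from the separated molecules, wherever nothing else is named. For this step the calculation gives a 9.7 kcal/mol barrier above the separated molecules, in electronic energy at ωB97M-V/def2-TZVP//B3LYP-D3(BJ)/def2-SVP in the gas phase. What does it cost to bend each partner into shape? The 17.9 kcal/mol of electronic energy to distort partner A, the 0.7 kcal/mol of electronic energy to distort partner B and the electronic interaction energy of -13.5 kcal/mol between them add up to the barrier of 5.1 kcal/mol in electronic energy above the separated molecules at B3LYP-D3(BJ)/def2-SVP in the gas phase. And where does the step end? Its end point carries a -48.6 kcal/mol reaction energy between the separate, relaxed molecules of the two sides, in electronic energy at ωB97M-V/def2-TZVP//B3LYP-D3(BJ)/def2-SVP in the gas phase.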